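The forecaster could see the structures of the two partners and the bonds that change; it could see no number of any calculation. The step as drawn is `c1cc(c([CH:1]=[O:5])cc1)/C=C/Cc1c(cc2c(OCC2)c1)O.C1C[C@@H]([C:8]([OH:3])=O)[N:10]([C:9]2CCOC[CH:6]=2)C1>>c1(C/C=C/c2ccccc2[C@@H:1]([C@@H:6]2/[C:9](=[N+:10]3\[C@H]([C:8](=O)[O-:3])CCC3)CCOC2)[OH:5])cc2OCCc2cc1O`. What happens here is an addition of a proline enamine to an aldehyde. In the substrate, C1 is the aldehyde carbon and carries O5 as its double-bonded oxygen. In the pyranone proline enamine, C6 and C9 are the two alkene carbons of the six-membered ring, C9 bears N10, and the acid group on the proline ring carries H3 on O3. Between the two sides of the drawing, C1-C6 forms, O5-H3 forms and H3-O3 breaks, while C9-C6 and O5-C1 drop to single bonds and N10-C9 becomes a double bond. The product bears a positive charge on N10 and a negative charge on the carboxylate group.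

The forecaster pictured C1-C6 forming in one cyclic arrangement while the acid delivers H3 to O5. In the gas phase the forecaster judged charge separation to be costly. It reasoned that an alkoxide could not develop unassisted, so the proton should move with bond formation. The forecaster expected the proton to be past the midpoint and closer to O5 than to O3. It reasoned that O5 gains basicity as C1 pyramidalises. The forecaster expected the forming C1-C6 bond to be long at the transition state. It reasoned that the ortho-substituted benzaldehyde should lose some conjugation on attack. It thought the inductive pull of the ether oxygen should slightly lower the nucleophilicity of C6. Both factors should push the transition state somewhat later. The forecaster expected little loss of translational entropy, and it expected some cost from ordering the cyclic arrangement.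

A neural network potential named OrbMol v2 produced the geometries and energies. Barriers start from the complex of both partners, in gas-phase free energy (low modes after Grimme, 1 atm and 298 K). The climb to the saddle point comes out as a 15.6 kcal/mol barrier. The blind forecast of 14.5 kcal/mol for the barrier proved 1.1 kcal/mol too low. Next comes a reaction energy that comes to 3.8 kcal/mol between the two end minima. Only one starting arrangement and conformer of the partners was followed.

The geometry of the new carbon-carbon bond is the next question, and the optimised structure shows a C1-C6 length of 2.21 Å in the transition structure. The guess of 1.97 Å for C1-C6 came out 0.24 Å too short. Beside that length stands C1-C6 at 1.59 Å at the path's product end.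

Bond orders give a second reading of the saddle point, and bond orders are Wiberg values, by GFN2-xTB. The new carbon-carbon bond shows C1-C6 with a bond order of 0.33 at the transition state. Within the enamine unit the computation gives C9-C6 with a bond order of 1.38 and N10-C9 with a bond order of 1.36. The aldehyde and acid groups contribute O5-C1 with a bond order of 1.31 and O3-C8 with a bond order of 1.43. The two bonds to the proton show H3-O3 with a bond order of 0.19 and O5-H3 with a bond order of 0.64.

The lengths around H3 remain. For the two oxygens that share it, the calculation returns H3-O3 measuring 0.99 Å at the reactant end and O5-H3 at 0.98 Å at the path's end. O5-H3 in the transition structure, 1.05 Å, is shorter than H3-O3, 1.42 Å. The blind forecast of 1.20 Å for O5-H3 at the transition state came out 0.15 Å too long. The potential was built to copy ωB97M-V in def2-TZVPD. A correction fitted to DFT on steps of this kind lowered the energy of the saddle point by three tenths of a kcal/mol. The drawing leaves out a hydrogen bond from a hydroxyl hydrogen of the substrate to a carbonyl oxygen of the pyranone proline enamine, present at all three points.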